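Which bonds have to be made and broken in `[CH2:4]=[NH+:3][CH2-:8].Fc1c(F)c(F)c([C:6]#[CH:5])c(F)c1F>>Fc1c(F)c(F)c([C:6]2=[CH:5][CH2:4][NH:3][CH2:8]2)c(F)c1F`, and what sits at the reacting atoms?

As drawn, from left to right, this step is a 1,3-dipolar cycloaddition of an azomethine ylide to an alkyne.

Two bonds have to be made, C4-C5 and C8-C6, and each joins a carbon of the ylide to a carbon of the alkyne. No bond has to be broken outright: what goes is one bond of a multiple link on each partner. C4-N3 drops to a single bond. C5-C6 is drawn as a triple bond on the reactant side and as a double bond on the product side.

The ylide is a chain of three heavy atoms, neutral overall, with its two formal charges drawn apart. C4 is a methylene end, doubly bonded to N3. N3 bears one hydrogen and the formal positive charge. C8 is the other methylene end and bears the formal negative charge.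

The second reactant is a terminal alkyne. C5 bears the terminal hydrogen, and C6 bears a pentafluorophenyl ring. Each end of the ylide carries two hydrogens, and the labels alone tell the ends apart: C4 bonds to the hydrogen-bearing C5, and C8 bonds to the ring-bearing C6.

The product is a single neutral molecule, a dihydropyrrole. Its five-membered ring runs through N3, C4, C5, C6 and C8, and the pentafluorophenyl ring stands on C6, one of the two alkene carbons of that new ring.

The two reaction energies told here are taken between the separate, relaxed molecules of the two sides, as the product side's energy less the reactant side's; energies, geometries and harmonic frequencies alike come from B3LYP-D3(BJ)/def2-SVP, gas phase; the class is one in which two molecules become one; 298.15 K, every species an ideal gas at 1 atm.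

A correction of +17.9 kcal/mol leads from this step's reaction energy of -85.2 kcal/mol in electronic energy to -67.3 kcal/mol in free energy.

Two molecules end as one, so free motion has turned into vibration: the entropy term alone comes to +13.7 kcal/mol; zero-point energy and thermal enthalpy make up the other +4.2 kcal/mol of the correction.

Across all classes, over 22,021 computed steps in which two molecules become one (none larger than 28 non-hydrogen atoms), around a median of +18.1 kcal/mol, four in five of the corrections lie from +16.1 kcal/mol to +19.7 kcal/mol; a step of an unknown class can go by this: add 18.1 kcal/mol to its electronic reaction energy, give or take 2.0 kcal/mol. The margin is too narrow for some kinds of joining, though, whose correction is only about 15 kcal/mol.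

In this class by itself 482 steps are counted: a median correction of +17.9 kcal/mol, with four in five from +16.3 kcal/mol to +19.5 kcal/mol; the step told here stands inside that range.

To estimate the reaction energy in free energy of a further step of this class, add 17.9 kcal/mol to its electronic reaction energy and allow 1.6 kcal/mol, as far as that range reaches from the median; the margins told here describe the correction's spread, not the reaction energy's accuracy.

On this step the coarser rule gives -67.1 kcal/mol against -67.3 kcal/mol computed: 0.2 kcal/mol apart, inside the coarser rule's margin of 2.0 kcal/mol.

The class's rule on this step: -85.2 kcal/mol plus 17.9 kcal/mol gives -67.3 kcal/mol, which is the computed value to the tenth; the nearer estimate is the class's.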